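How high is the barrier for this ring to leave its starting shape? I turn to the drawing. `O=c1c(nc2ccccc2[nH]1)CCC(=O)[N:7]1[CH2:6][CH2:3][N:2]([C@@H:5]([CH2:1]1)[CH2:4]O)C(c1ccc2C(=O)CCCc2c1)=O`
Energies and geometries were computed with the neural network potential OrbMol v2. I find the moving part first: the six-membered ring C3-C6-N7-C1-C5-N2, with two nitrogens facing each other across it. The motion is a piperazine ring moving out of its chair. Now I take stock of what hangs on the ring. N2 carries a carbonyl group, and that carbonyl leads to the benzene ring of a tetralone. N7 carries a second carbonyl group, and from there a chain of two methylene groups runs to a quinoxalinone. C5 is the only stereocentre on the ring, and it holds C4, the carbon of a hydroxymethyl group. Where does C4 stand at the start? In the chair, C4 on C5 is axial. The path starts from this chair, which need not be the lower one. Which form does the ring reach, and does the step go all the way to the other chair? From the chair the ring moves to a boat-like form. The step ends short of the opposite chair, which was left out. What happens at N2, the amide nitrogen beside C5, along the way? The total of the bond angles around N2 moves from about 355° through 359° at the top to about 355°. And how deep is the ring's fold at each point? At the top the total pucker of the ring comes to 0.52 Å; it is 0.54 Å in the chair and 0.71 Å in the boat-like form. The potential mimics ωB97M-V/def2-TZVPD. Now I turn to the energies, the answer to my first question. Barriers start from the first minimum, in gas-phase electronic energy, save where noted. I read a climb of 8.5 kcal/mol in electronic energy to the saddle point and 9.0 kcal/mol as the free energy of activation at 298 K (Grimme's treatment of low modes). The path began from one starting conformer. I also note a barrier of 6.1 kcal/mol in electronic energy for the way back. Where does the final form lie? Counted from the start, the final form is 2.4 kcal/mol higher in electronic energy. In free energy at 298 K the end lies at 2.9 kcal/mol against the start.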